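`Cl[C:7]#[N+:5][O-:3].O=C(OCc1ccccc1)[CH:8]=[CH2:2]`

Which bonds have to be made and broken among the labelled atoms C7, C8, O3, C2 and N5 in `Cl[C:7]#[N+:5][O-:3].O=C(OCc1ccccc1)[CH:8]=[CH2:2]>>O=C(OCc1ccccc1)[C@H:8]1[C:7](Cl)=[N:5][O:3][CH2:2]1`?

As drawn, from left to right, this step is a 1,3-dipolar cycloaddition of a nitrile oxide to an alkene.

Two bonds form: C7-C8 and O3-C2. No pair of bonded atoms on the left is parted on the right. C7-N5 is triple on the left and double on the right, and C8-C2 drops to a single bond.

What are the two molecules on the left? The first is a nitrile oxide with an open chain of atoms: chlorine on C7, C7 triply bonded to N5, and N5 bonded to O3. N5 carries a formal positive charge and O3 a formal negative charge. The second is benzyl acrylate, an alkene with C2 as its methylene end and C8 as its other end; C8 bears one hydrogen and the benzyl ester group.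

What stands on the right? A single molecule, a dihydroisoxazole, with a ring of five atoms in the order C8, C7, N5, O3, C2, and C2 bonded back to C8. N5 and O3 carry no formal charge as drawn.

What sits at the reacting atoms of the ring? C7 has chlorine and no hydrogen. C2 has two hydrogens. C8 has its hydrogen and the ester group, and it is drawn with a defined configuration, as the one stereocentre of the product. The benzyl group lies outside the ring, on the ester oxygen.

Reaction energies are differences between the separate, relaxed molecules of the two sides; electronic energies in the gas phase are used throughout; both levels are run on one set of geometries, from B3LYP-D3(BJ)/def2-SVP.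

For this step the calculation gives a reaction energy of -43.5 kcal/mol at B3LYP/def2-SVP and of -51.7 kcal/mol at B3LYP-D3(BJ)/def2-SVP: the reaction energy shifts by -8.2 kcal/mol.

In this class, with 1,539 steps counted, shifts run from -8.8 kcal/mol to -5.9 kcal/mol in eight cases of ten, with a median of -7.3 kcal/mol; this step is among those counted and lies inside that span.

As to a further step of the class, the class's rule gives that step's reaction energy at B3LYP-D3(BJ)/def2-SVP as the one at B3LYP/def2-SVP less 7.3 kcal/mol, allowing 1.5 kcal/mol (how far that span reaches from its median); that margin is on the change of level alone.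

For this step the rule yields -43.5 kcal/mol less 7.3 kcal/mol, that is -50.8 kcal/mol, where B3LYP-D3(BJ)/def2-SVP gives -51.7 kcal/mol, 0.9 kcal/mol away, inside the margin.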